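In `[CH2:6]=[C:9](C)N` the alkene carbon C9 carries a methyl group and an amino group, and the other alkene carbon, C6, is a methylene end. In `[H]/N=[CH:7]\[CH:2]([NH2:5])C=C` the saturated carbon C2 carries a vinyl group, the amino nitrogen N5 with H5 on it, and the imine carbon C7. The reaction as drawn is `C[C:9](N)=[CH2:6].[H]/N=[CH:7]\[CH:2](C=C)[NH2:5]>>[H]/[N:5]=[CH:2]/C=C.[H]/N=[CH:7]\[C:9](C)(N)[CH3:6]`. Two bonds form, C6-H5 and C9-C7, and two break, H5-N5 and C7-C2. C2-N5 rises to a double bond and C9-C6 drops to a single bond. At the transition state the reacting atoms form a ring of six atoms.

From these structures the forecaster mistook C9, with its amino group, for the nucleophilic carbon, which in this enamine is C6, and expected the imine carbon C7 to be electrophilic. The forecaster reasoned that C9-C7 should therefore form ahead of the other changes, with C6-H5 coming later. It expected H5 to move only once C7-C2 was well stretched. The forecaster concluded that the path would pass a zwitterion-like region behind its single transition state and so run in two stages. The need to stretch C7-C2 was thought to place the transition state midway, which the forecaster judged central. The forecaster reasoned that a strong carbon-carbon bond would have to break in the same event, and it expected the amino group on C9 and the conjugated imine to ease the barrier somewhat.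

Now to the calculation. What follows is electronic energy at B3LYP-D3(BJ)/def2-SVP in the gas phase wherever nothing else is named, with each barrier counted from the complex of the two partners. The bond orders are of Wiberg's kind, in the IAO basis and the charges are IAO charges. For C7 and its neighbours C2 and C9, 1% into the stretch of the path in which the bonds change, the electronic energy at B3LYP-D3(BJ)/def2-SVP in the gas phase stands at 29.4 kcal/mol above the complex of the two partners; C6-H5 is 1.92 Å long (bond order 0.04), C9-C7 is 2.36 Å long (0.08), H5-N5 is 1.02 Å long (0.87), C7-C2 is 1.65 Å long (0.89).

Where on this stretch does the transition state lie? The transition state lies at 49% of the stretch of the path in which the bonds change. The blind forecast that the transition state would be central holds: the four forming and breaking bonds have made 40% of their change in bond order at the transition state, on average: by that measure (under 40% early, over 60% late) it is central; where it lies on the way, in per cent of the stretch, is another measure.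

How high is the barrier? The calculation finds a barrier in electronic energy above the complex of the two partners at ωB97M-V/def2-TZVP//B3LYP-D3(BJ)/def2-SVP in the gas phase that comes to 79.6 kcal/mol. The path's own energies show a barrier in electronic energy above the complex of the two partners at B3LYP-D3(BJ)/def2-SVP in the gas phase that comes to 69.0 kcal/mol. The blind forecast of 27.0 kcal/mol for the barrier in electronic energy above the complex of the two partners at B3LYP-D3(BJ)/def2-SVP in the gas phase was 42.0 kcal/mol too low.

Do the bonds change together or one after the other? The blind forecast that C9-C7 would change before C6-H5 along the path holds: along the path C6-H5 lags behind C9-C7. C9-C7 reaches half of its change at 42% of the stretch of the path in which the bonds change, and C6-H5 reaches half of its change at 61% of that stretch. For the hydrogen's old bond, along the path H5-N5 lags behind C9-C7, and H5-N5 reaches half of its change at 60% of the stretch of the path in which the bonds change. As for the shape of the path, the blind forecast that the path would run in two stages does not hold: along the path the bonds change in one stage.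

With H5 between N5 and C6, 73% into the stretch of the path in which the bonds change, the electronic energy at B3LYP-D3(BJ)/def2-SVP in the gas phase stands at 40.7 kcal/mol above the complex of the two partners; C6-H5 is 1.10 Å long (bond order 0.81), C9-C7 is 1.71 Å long (0.85), H5-N5 is 1.58 Å long (0.14), C7-C2 is 2.23 Å long (0.12). The point at 73% of that stretch is not the path's end: its energy stands 42.4 kcal/mol above the minimum at the product end of the path. The step has a reaction energy of -1.7 kcal/mol in electronic energy between the minima at the two ends of the path at B3LYP-D3(BJ)/def2-SVP in the gas phase.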